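`c1ccc(-[c:4]2[n:3][n:6][n:8](-c3ccoc3)[n:5]2)cc1`

C4-N3 and N8-N6 are the bonds that have to break in `c1ccc(-[c:4]2[n:3][n:6][n:8](-c3ccoc3)[n:5]2)cc1>>c1ccc([C:4]#[N+:5][N-:8]c2ccoc2)cc1.[N:3]#[N:6]`. As drawn, from left to right, this step is a loss of dinitrogen from a 2-substituted tetrazole to a nitrile imine.

What does the step start from? The reactant `c1ccc(-[c:4]2[n:3][n:6][n:8](-c3ccoc3)[n:5]2)cc1` is one molecule built on a five-membered ring of one carbon and four nitrogens, running C4, N3, N6, N8, N5 and back to C4.

What sits at the atoms in question? C4 bears a phenyl group. N8 bears a furan ring, attached at a carbon that is not adjacent to the furan oxygen. N3 and N6 bear nothing beyond their neighbours in the ring, and N5 stands between C4 and N8.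

Which part of the ring departs? The two breaking bonds flank the neighbouring pair N3 and N6, and this pair leaves as `N#N`.

Which bonds are made? C4-N5 and N3-N6 join atoms that are already neighbours in the ring, and in the products each is a triple bond.

What is new in the other product? `[C:4](#[N+:5][N-:8]c1ccoc1)c1ccccc1` is an open chain in place of the ring. C4 now bears the phenyl group and N5 alone, N5 carries a positive formal charge, and N8 carries a negative formal charge.

Both barriers count from the reactant at its lowest located minimum, at B3LYP-D3(BJ)/def2-SVP in the gas phase, with geometries and harmonic frequencies of that level; in this class one molecule passes through the saddle point. No vibration is ever at rest; what all of them keep at absolute zero is the zero-point energy, and its change enters the barrier. In electronic energy the barrier is 39.1 kcal/mol, with zero-point energy 35.4 kcal/mol: this step's correction comes to -3.7 kcal/mol. In the 274 steps counted for this class the median correction is -3.7 kcal/mol, four in five from -3.9 kcal/mol to -3.6 kcal/mol; this step's correction lies inside that range. Once 3.7 kcal/mol was taken off, the electronic barrier came within the margin, 0.2 kcal/mol, of the barrier with zero-point energy in at least four of five counted steps; estimate a further step likewise. Here: 39.1 kcal/mol less 3.7 kcal/mol leaves 35.4 kcal/mol, against 35.4 kcal/mol computed: 0.0 kcal/mol apart, inside the margin.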